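What happens when the acid `O=CO` meets the amine `CN(C)C` in this exchange of partners, and how high does the path reach?

Let us begin with what the drawing itself tells us. The step is `O=[CH:2]O.C[N:7](C)[CH3:1]>>C[N:7](C)[C:2](=O)O.[CH4:1]`. C2 carries a doubly bonded oxygen, a hydroxyl group and H2, while N7 carries three methyl groups, and C1 is one of them. Two bonds form, C1-H2 and N7-C2, and two break, C2-H2 and C1-N7. So H2 moves from C2 to C1, N7 trades C1 for C2, and the reacting atoms form a ring of four atoms at the transition state.

From these structures alone, one would expect N7 to lean onto C2 as the opening move. The forecaster reasoned that the transfer of H2 onto a saturated C1 inside so small a ring would be bent and badly aligned, and that this would set the height of the barrier. The forecaster argued that C1-N7 would loosen before C1-H2 could form, since charge building on N7 should weaken that bond at once. The forecaster judged that the transition state would be central, because a modestly exothermic reaction would meet a compromise geometry forced by the ring. The forecaster concluded that the path would run in two stages through one saddle, because the addition of N7 to C2 would precede and enable the shift of H2.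

Now to the calculation, and to two conventions. Energies are given in electronic energy at B3LYP-D3(BJ)/def2-SVP in the gas phase, unless something else is named, and a barrier is counted from the complex of the two partners. By bond order is meant the Wiberg bond order in the IAO basis.

Now take N7 and C2 on the way up the path: 26% into the stretch of the path in which the bonds change, the electronic energy at B3LYP-D3(BJ)/def2-SVP in the gas phase stands at 27.4 kcal/mol above the complex of the two partners; C1-H2 is 2.22 Å long (bond order 0.00), N7-C2 is 1.80 Å long (0.46), C2-H2 is 1.12 Å long (0.87), C1-N7 is 1.57 Å long (0.96).

Where does the transition state lie? The transition state comes at 74% of the stretch of the path in which the bonds change. The blind forecast that the transition state would be central holds: judged by how far the bond changes have come at the transition state, 45% on average (under 40% early, over 60% late), the transition state is central; the per cent of the stretch says where it lies on the way, which is another measure.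

How high does the path reach there? One value is a barrier of 98.2 kcal/mol in electronic energy above the complex of the two partners at ωB97M-V/def2-TZVP//B3LYP-D3(BJ)/def2-SVP in the gas phase. Beside it stands a barrier of 92.8 kcal/mol in electronic energy above the complex of the two partners at B3LYP-D3(BJ)/def2-SVP in the gas phase. The blind forecast of 70.0 kcal/mol for the barrier in electronic energy above the complex of the two partners at B3LYP-D3(BJ)/def2-SVP in the gas phase lies 22.8 kcal/mol under the calculated value.

Do the bonds change together or one after the other? Along the path C2-H2 and C1-H2 change together. For the two changes at C1, the blind forecast that C1-N7 would change before C1-H2 along the path stays open: the calculation does not settle it. As to the shape of the path, the forecast that the path would run in two stages does not hold: the path has a single stage.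

Next take H2 and C1: 100% into the stretch of the path in which the bonds change, the electronic energy at B3LYP-D3(BJ)/def2-SVP in the gas phase stands at 19.4 kcal/mol above the complex of the two partners; C1-H2 is 1.08 Å long (bond order 0.95), N7-C2 is 1.43 Å long (1.02), C2-H2 is 1.91 Å long (0.03), C1-N7 is 2.38 Å long (0.02). The point at 100% of that stretch is not the path's end: its energy stands 42.3 kcal/mol above the minimum at the product end of the path. The calculation gives a reaction energy of -22.9 kcal/mol in electronic energy between the minima at the two ends of the path at B3LYP-D3(BJ)/def2-SVP in the gas phase.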